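At the saddle point of this step, how far have the two new bonds come, and what does reaching that point cost?

The reaction as drawn is `Cl[C:5]([CH:9]=[CH2:3])=[CH2:4].C[CH:6]=[S:8]>>C[C@@H:6]1[CH2:3][CH:9]=[C:5](Cl)[CH2:4][S:8]1`. The step drawn here, read from left to right, is a hetero-Diels-Alder reaction of a diene with a thiocarbonyl compound. Partner A is `[CH2:3]=[CH:9][C:5](=[CH2:4])Cl`, which bears C3, C4, C5 and C9, and partner B is `C[CH:6]=[S:8]`, which bears C6 and S8.

The drawing settles the bookkeeping. Two bonds form, C3-C6 and C4-S8, and they join the two ends of partner A to the two atoms of partner B. C3 and C4 are both methylene ends. The chlorine sits on C5, an inner carbon bonded to C4 and C9, while C9 carries one hydrogen. On the other partner, C6 bears the methyl group and is doubly bonded to S8. In the product, C9-C5 has become the ring's double bond, whereas C3-C9, C5-C4 and C6-S8 have each dropped to a single bond. The product is a ring of six atoms, one of them sulfur. Three questions stay open. Does one new bond come further than the other at the saddle point? Which partner gives electrons? What does bending each partner into shape cost?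

At the transition state the reacting atoms form a ring of six atoms, exo with methyl as the reference group. The optimised structure has lengths of 2.32 Å for C3-C6 and 2.48 Å for C4-S8 at the transition state. The product end of the path has a C3-C6 distance of 1.54 Å at the product end of the path and a C4-S8 distance of 1.85 Å. By bond order is meant the Wiberg bond order in the IAO basis, by charge the IAO charge, at B3LYP-D3(BJ)/def2-SVP. The bond order of C3-C6 at the transition state, 0.32, and that of C4-S8, 0.35, are about the same. In terms of progress, C3-C6 has covered 31% of the way to its product bond order at the transition state, and C4-S8 has covered 34% of the way to its product bond order. C4-S8 and C3-C6 are about equally far along at the transition state, with a synchronicity of 0.94 at the transition state. Inside the old frameworks, the saddle point shows a C9-C5 bond order of 1.30 at the transition state and a C6-S8 bond order of 1.55. Where on the path does this structure lie? This is an early transition state, and the path runs in one stage.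

Now the direction of electron flow. On the orbital side, the gap from the HOMO of partner A to the LUMO of partner B at B3LYP-D3(BJ)/def2-SVP, 4.6 eV, and the gap from the HOMO of partner B to the LUMO of partner A at B3LYP-D3(BJ)/def2-SVP, 4.7 eV, are about the same. In the charges, partner A has given up 0.09 e of charge at the transition state, and partner B has taken up 0.09 e of charge at the transition state.

How high is the crossing? The setting, unless another is named: free energy (harmonic, 1 atm), ωB97M-V/def2-TZVP//B3LYP-D3(BJ)/def2-SVP, the gas phase, with a barrier measured from the separated molecules. The calculation gives a barrier of 26.2 kcal/mol at ωB97M-V/def2-TZVP//B3LYP-D3(BJ)/def2-SVP in the gas phase, in free energy (harmonic, 1 atm), above the separated molecules. The bending question is answered in electronic energy: the electronic distortion energy of partner A at B3LYP-D3(BJ)/def2-SVP in the gas phase, 14.8 kcal/mol, is larger than that of partner B, 5.4 kcal/mol. The full balance on that scale is this: the 14.8 kcal/mol of electronic energy to distort partner A, the 5.4 kcal/mol of electronic energy to distort partner B and the electronic interaction energy of -14.1 kcal/mol between them add up to the barrier of 6.1 kcal/mol in electronic energy above the separated molecules at B3LYP-D3(BJ)/def2-SVP in the gas phase.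

Where does the step end? Computed for the whole step is a -26.1 kcal/mol reaction energy at ωB97M-V/def2-TZVP//B3LYP-D3(BJ)/def2-SVP in the gas phase, in free energy (harmonic, 1 atm), between the separate, relaxed molecules of the two sides.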